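`N#C[C:6]1=[C:5](F)[O:10][C:4](=[O:9])[C:1]1=[O:7]`

The bonds to look at are O10-C4 and C4-C1, in the step we write on the board as `N#C[C:6]1=[C:5](F)[O:10][C:4](=[O:9])[C:1]1=[O:7]>>N#C[C:6]([C:5](F)=[O:10])=[C:1]=[O:7].[C-:4]#[O+:9]`. Both break, and the drawing shows no bond forming between atoms that were apart. The reactant is a five-membered ring of C1, C4, O10, C5 and C6. C4 carries O9, C1 carries O7, C5 carries the fluorine and C6 the cyano group. With those two ring bonds gone, C4 leaves with O9 as carbon monoxide. On the right-hand side, O10-C5 rises to a double bond, C1-C6 rises to a double bond, C4-O9 rises to a triple bond, and C6-C5 drops to a single bond. The step drawn here, read from left to right, is a loss of carbon monoxide from a furan-2,3-dione to an alpha-oxoketene.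

We locate the saddle point and the minima on both sides at B3LYP-D3(BJ)/def2-SVP, in gas phase. Every other level we consider is a single point on those structures. How high is the barrier at the level of the geometry? And how far from that value does each of the other four levels stand? Unless something else is named, barriers are counted from the reactant at its lowest located minimum and given in electronic energy, in the gas phase, at B3LYP-D3(BJ)/def2-SVP.

We take the shifts ahead of the barriers. The first of the four shares its basis set with the level of the geometry: with B3LYP-D3(BJ)/def2-SVP as the reference, B3LYP/def2-SVP//B3LYP-D3(BJ)/def2-SVP moves the barrier, counted from the reactant at its lowest located minimum, by no more than 0.1 kcal/mol, in electronic energy in the gas phase: the two values count as about the same. Now we change the basis set: with B3LYP-D3(BJ)/def2-SVP as the reference, B3LYP-D3(BJ)/6-31G(d)//B3LYP-D3(BJ)/def2-SVP gives a barrier, counted from the reactant at its lowest located minimum, that is 1.5 kcal/mol lower, in electronic energy in the gas phase. The third level puts another functional on that new basis set: with B3LYP-D3(BJ)/def2-SVP as the reference, M06-2X/6-31G(d)//B3LYP-D3(BJ)/def2-SVP moves the barrier, counted from the reactant at its lowest located minimum, by no more than 0.7 kcal/mol, in electronic energy in the gas phase: the two values count as about the same. The fourth pairs a further functional with the original basis set: with B3LYP-D3(BJ)/def2-SVP as the reference, ωB97X-D/def2-SVP//B3LYP-D3(BJ)/def2-SVP gives a barrier, counted from the reactant at its lowest located minimum, that is 3.8 kcal/mol higher, in electronic energy in the gas phase.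

Now the heights themselves, in that order of levels. For the level of the geometry, the calculation gives a barrier of 14.8 kcal/mol above the reactant at its lowest located minimum, in electronic energy at B3LYP-D3(BJ)/def2-SVP in the gas phase. The first of the four has a barrier of 14.9 kcal/mol above the reactant at its lowest located minimum, in electronic energy at B3LYP/def2-SVP//B3LYP-D3(BJ)/def2-SVP in the gas phase. The second comes out with a barrier of 13.3 kcal/mol above the reactant at its lowest located minimum, in electronic energy at B3LYP-D3(BJ)/6-31G(d)//B3LYP-D3(BJ)/def2-SVP in the gas phase. The third has a barrier of 15.5 kcal/mol above the reactant at its lowest located minimum, in electronic energy at M06-2X/6-31G(d)//B3LYP-D3(BJ)/def2-SVP in the gas phase. The fourth completes the row with a barrier of 18.6 kcal/mol above the reactant at its lowest located minimum, in electronic energy at ωB97X-D/def2-SVP//B3LYP-D3(BJ)/def2-SVP in the gas phase.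

What lies between the two ends of the step, the ring on the left and the two molecules on the right? The level of the geometry has a reaction energy of 8.3 kcal/mol between the separate, relaxed molecules of the two sides, in electronic energy at B3LYP-D3(BJ)/def2-SVP in the gas phase. For the first of the four we compute a reaction energy of 5.4 kcal/mol between the separate, relaxed molecules of the two sides, in electronic energy at B3LYP/def2-SVP//B3LYP-D3(BJ)/def2-SVP in the gas phase. The second has a reaction energy of 8.1 kcal/mol between the separate, relaxed molecules of the two sides, in electronic energy at B3LYP-D3(BJ)/6-31G(d)//B3LYP-D3(BJ)/def2-SVP in the gas phase. With the third comes a reaction energy of 6.0 kcal/mol between the separate, relaxed molecules of the two sides, in electronic energy at M06-2X/6-31G(d)//B3LYP-D3(BJ)/def2-SVP in the gas phase. The fourth completes this row with a reaction energy of 9.1 kcal/mol between the separate, relaxed molecules of the two sides, in electronic energy at ωB97X-D/def2-SVP//B3LYP-D3(BJ)/def2-SVP in the gas phase.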